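Take the two partners as drawn, and tell me what sits where. The diene is `FC(F)(F)/[CH:4]=[CH:8]/[CH:7]=[CH2:1]`: you see the trifluoromethyl group on C4 and a methylene end at C1. The aldehyde of the dimethylcarbamoyl member is `CN(C)C(=O)C[CH:6]=[O:3]`, with C6 and O3 as its carbonyl, and the carbon next to C6 carries the dimethylcarbamoyl group. In the fluoro member that same carbon carries a fluorine: `FC[CH:6]=[O:3]`. So the change sits next to a reacting atom, C6, and the diene stays the same. The whole reaction, for the dimethylcarbamoyl member, is `FC(F)(F)/[CH:4]=[CH:8]/[CH:7]=[CH2:1].CN(C)C(=O)C[CH:6]=[O:3]>>CN(C)C(=O)C[C@@H:6]1[C@@H:4](C(F)(F)F)[CH:8]=[CH:7][CH2:1][O:3]1`.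

What has to happen? Two bonds form, C4-C6 and C1-O3, and the reacting atoms make a ring of six atoms in an exo transition state. C6-O3, C4-C8 and C1-C7 drop to single bonds, and C8-C7 rises to a double bond.

What would you guess from that alone? The forecaster reasoned that the attack of C4 on C6 should carry the step. It argued that anything making C6 more electrophilic should lower the barrier. The forecaster thought a fluorine on the neighbouring carbon would pull strongly on C6. It expected the dimethylcarbamoyl group to pull more weakly because its nitrogen lone pair should temper it. The forecaster expected the fluoro member to have the lower barrier, and it guessed a figure for the gap.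

Now the energies. Unless something else is named, barriers are counted from the separated molecules and given in electronic energy, in the gas phase, at ωB97M-V/def2-TZVP//B3LYP-D3(BJ)/def2-SVP. The blind forecast that the fluoro member would have the lower barrier does not hold: the barrier in electronic energy above the separated molecules at ωB97M-V/def2-TZVP//B3LYP-D3(BJ)/def2-SVP in the gas phase for the dimethylcarbamoyl member, 22.9 kcal/mol, is lower than that for the fluoro member, 24.5 kcal/mol.

How wide is the gap? The barrier in electronic energy above the separated molecules at ωB97M-V/def2-TZVP//B3LYP-D3(BJ)/def2-SVP in the gas phase of the fluoro member lies 1.6 kcal/mol above that of the dimethylcarbamoyl member. The blind forecast of 1.5 kcal/mol for the gap by which the fluoro member would lie below the other, both barriers taken in electronic energy above the separated molecules at ωB97M-V/def2-TZVP//B3LYP-D3(BJ)/def2-SVP in the gas phase, came out 3.1 kcal/mol too large.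

Turn now to the two transition states. The group that was changed stands next to C6. The bond to ask about next is C4-C6, the new bond at that atom. How long is it? C4-C6 at the transition state of the dimethylcarbamoyl member, 2.12 Å, is shorter than that bond at the transition state of the fluoro member, 2.17 Å.

And C1-O3, and the progress of the two bonds? Bond orders are Wiberg bond orders in the IAO basis, at B3LYP-D3(BJ)/def2-SVP. The two members are about the same in the C1-O3 distance, the mean share of their change in bond order that the two forming bonds have made and the synchronicity, all at the transition state. Take the fluoro member on its own: at the transition state of the fluoro member, C4-C6 and C1-O3 are about equally far along.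

Where does the step end? The reaction energy in electronic energy between the separate, relaxed molecules of the two sides at ωB97M-V/def2-TZVP//B3LYP-D3(BJ)/def2-SVP in the gas phase for the dimethylcarbamoyl member, -27.7 kcal/mol, is higher than that for the fluoro member, -29.8 kcal/mol.

One last pair of barriers. The barrier in electronic energy above the separated molecules at B3LYP-D3(BJ)/def2-SVP in the gas phase for the fluoro member, 16.3 kcal/mol, is higher than that for the dimethylcarbamoyl member, 15.2 kcal/mol.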